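Which bonds change in the step `CC(C)/[CH:5]=[S+:6]/[O-:9].C[C:2]#[C:7]Br>>CC(C)[C@@H:5]1[S:6][O:9][C:7](Br)=[C:2]1C`, and how high is its barrier?

The reacting atoms at the saddle point form a ring of five atoms: C5, S6, O9, C7 and C2. Three of them come from `CC(C)/[CH:5]=[S+:6]/[O-:9]`, a chain in which C5 carries a hydrogen and an isopropyl group and is double-bonded to S6, while S6 is single-bonded to O9. S6 bears a formal positive charge and O9 a formal negative charge, and the ends of this three-atom unit are C5 and O9. The other two ring atoms come from `C[C:2]#[C:7]Br`, where C2 carries the methyl group, C7 carries the bromine, and a triple bond joins C2 to C7. Each end of the three-atom unit can meet one carbon of the triple bond, and that closes a ring.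

The product `C[C:2]1=[C:7](Br)[O:9][S:6][C@H:5]1C(C)C` says which end meets which carbon: C5 is bonded to C2, and O9 is bonded to C7. The carbon with the methyl group is therefore joined to the carbon with the isopropyl group, and the carbon with the bromine is joined to oxygen. Two bonds form in this step, C5-C2 and O9-C7. C5-S6 drops to a single bond, and C2-C7 drops to a double bond. S6-O9 is drawn single on both sides, and in the product neither S6 nor O9 carries a formal charge. The product is a five-membered ring in which sulfur is bonded to oxygen and the one ring double bond joins C2 to C7. C5 is now a stereocentre, holding a hydrogen, the isopropyl group, S6 and C2. No atom leaves: two reactants become one product.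

What remains is the height of the barrier.

Each number in a solvent rests on single points at the gas-phase geometries, in electronic energy at B3LYP-D3(BJ)/def2-SVP, and is set against the gas phase; the barrier is counted from the complex of the two partners; up to 0.5 kcal/mol counts as about the same. The calculation finds for this step a barrier of 18.1 kcal/mol in the gas phase. With the conductor-like model, acetonitrile raises the barrier by 1.8 kcal/mol; toluene raises it by 1.0 kcal/mol. With SMD, acetonitrile raises the barrier by 0.9 kcal/mol; toluene raises it by 0.4 kcal/mol: the second counts as about the same as in the gas phase. The two continuum models part most for acetonitrile: SMD gives a barrier 0.9 kcal/mol lower than the conductor-like model. Charges are IAO charges. The labelled atoms are C5, S6, O9, C7 and C2 of the ring as drawn, where C5-C2 and O9-C7 form, C5-S6 drops to a single bond and C2-C7 drops to a double bond, with S6-O9 drawn single on both sides. The labelled atoms bear 0.40 e less charge, whatever its sign, at the transition state than at the reactant end of the path. Of every 100 steps computed alike whose labelled atoms bear over 0.10 e less charge, signs aside, at the transition state, acetonitrile in the conductor-like model lowers the barrier in 30, leaves it about the same in 35 and raises it in 35: this step is one of the 35 with the higher barrier; in SMD acetonitrile raises this step's barrier. The def2-SVP basis is too small for the bonds of oxidised sulfur. This step's gas-phase barrier is better taken from ωB97M-V/def2-TZVP, which on the same geometries gives 26.1 kcal/mol.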